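The forecaster thought that nothing in these two structures would activate the step strongly. Let us put the step on the board and look at it slowly: `C/[CH:9]=[CH:7]/[CH:2]=[CH2:3].C/[N:8]=[CH:5]/C1OCCO1>>C[C@H:9]1[CH:7]=[CH:2][CH2:3][N:8](C)[C@H:5]1C1OCCO1`.

The step drawn here, read from left to right, is a hetero-Diels-Alder reaction of a diene with a heterodienophile.

Partner A is `[CH2:3]=[CH:2]/[CH:7]=[CH:9]/C`, which bears C2, C3, C7 and C9, and partner B is `C/[N:8]=[CH:5]/C1OCCO1`, which bears C5 and N8.

We read the drawing atom by atom. C9 carries a methyl group, C3 is a bare methylene end, N8 carries a methyl group, and C5 carries a five-membered ring with two oxygens. C9-C5 forms, C3-N8 forms, and a new ring of six atoms closes. C7-C2 rises to a double bond, while C9-C7, C2-C3 and C5-N8 each drop to a single bond.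

Now we follow the forecaster, and we keep the calculation off the board until that reasoning is up. The forecaster reasoned that partner B had no electron-withdrawing group to lower its empty orbital. It reasoned that the methyl group on C9 would be only a weak donor. The forecaster judged that a neutral partner B would be sluggish in this role, and it guessed the barrier from that.

Then come the two new bonds. The forecaster reasoned that they should differ in how advanced they were. It argued that C3 would be the more exposed end of partner A. It argued that nitrogen would be the more electron-rich end of partner B. The forecaster assumed that the groups on C9 and C5 would hold that bond back. It expected C3-N8 to be the shorter and more developed bond, and it expected C9-C5 to be the longer one. The forecaster pictured both new bonds still stretched and the pi system already reorganised, and it concluded that the transition state would sit in the middle of the path.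

Let us now pick up the calculation, one question at a time. At the endo saddle point it finds a single imaginary frequency of 481i cm-1. The path has a single stage.

We begin with distances. The optimised structure has a C9-C5 distance of 2.15 Å at the transition state. The forecast of 2.35 Å for C9-C5 came out 0.20 Å too long. On the nitrogen side of the ring we read a C3-N8 distance of 2.11 Å. The forecast of 2.05 Å for C3-N8 came out 0.06 Å too short, which counts as a hit. The path ends with a C9-C5 distance of 1.55 Å at the product end of the path and a C3-N8 distance of 1.46 Å.

Before we go on, one word on terms: by bond order is meant the Wiberg bond order in the IAO basis, by charge the IAO charge, at B3LYP-D3(BJ)/def2-SVP. How far have the new bonds come? The saddle point carries C9-C5 with a bond order of 0.40 at the transition state and C3-N8 with a bond order of 0.39. C9-C5 has made 41% of its change in bond order, and C3-N8 has made 39% of its change in bond order. On average the two forming bonds stand at 40% of their change in bond order. The blind forecast that the transition state would be central holds: this is a central transition state.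

We can add detail to that sketch. C9-C5 and C3-N8 are about equally far along at the transition state, and along the path C9-C5 and C3-N8 change together. Our saddle point shows a synchronicity of 0.98 at the transition state. Of the stretching of the two forming bonds in the imaginary mode, C9-C5 makes up 48%. Around the ring we also read C7-C2 with a bond order of 1.41 at the transition state, C9-C7 with a bond order of 1.42 and C2-C3 with a bond order of 1.48. Next to these we write C5-N8 with a bond order of 1.47.

Now we leave the geometry and turn to energies. What follows is electronic energy at ωB97M-V/def2-TZVP on geometries from B3LYP-D3(BJ)/def2-SVP in the gas phase, with each barrier counted from the separated molecules, wherever nothing else is named.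

Let us look at the partners before they meet. Partner A has the HOMO of partner A at -6.2 eV at B3LYP-D3(BJ)/def2-SVP and the LUMO of partner A at -0.8 eV at B3LYP-D3(BJ)/def2-SVP. Partner B has the HOMO of partner B at -6.7 eV at B3LYP-D3(BJ)/def2-SVP and the LUMO of partner B at -0.5 eV at B3LYP-D3(BJ)/def2-SVP. Across the pair we read a gap of 5.7 eV from the HOMO of partner A to the LUMO of partner B at B3LYP-D3(BJ)/def2-SVP and a gap of 5.9 eV from the HOMO of partner B to the LUMO of partner A at B3LYP-D3(BJ)/def2-SVP. At the saddle point, partner A has given up 0.10 e of charge at the transition state, and partner B has taken up 0.10 e of charge at the transition state.

We turn next to what the partners pay and what they get back. The electronic distortion energy of partner A at B3LYP-D3(BJ)/def2-SVP in the gas phase, 25.3 kcal/mol, is larger than that of partner B, 12.7 kcal/mol. Against that stands an electronic interaction energy of -19.0 kcal/mol between the two distorted partners at the transition state at B3LYP-D3(BJ)/def2-SVP in the gas phase. The whole step closes with a reaction energy of -32.9 kcal/mol at ωB97M-V/def2-TZVP//B3LYP-D3(BJ)/def2-SVP in the gas phase, in electronic energy, between the separate, relaxed molecules of the two sides.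

A look at continuum media comes next. Going from the gas phase to the SMD (solvation model based on density) continuum model of toluene at B3LYP-D3(BJ)/def2-SVP, in electronic energy, raises the barrier, counted from the separated molecules, by 1.2 kcal/mol. Going from the gas phase to the SMD (solvation model based on density) continuum model of acetonitrile at B3LYP-D3(BJ)/def2-SVP, in electronic energy, raises the barrier, counted from the separated molecules, by 1.8 kcal/mol.

That leaves the climb itself, the last entry on our board. On the geometries optimised at B3LYP-D3(BJ)/def2-SVP, the saddle point's and those of the minima on both sides, the barrier in electronic energy above the separated molecules in the gas phase comes to 18.9 kcal/mol at B3LYP-D3(BJ)/def2-SVP, 25.4 kcal/mol at M06-2X/def2-TZVP, 25.8 kcal/mol at ωB97X-D/6-311+G(d,p), 22.4 kcal/mol at ωB97X-D/def2-SVP and 26.4 kcal/mol at ωB97M-V/def2-TZVP. The blind forecast of 27.0 kcal/mol for the barrier in electronic energy above the separated molecules at ωB97M-V/def2-TZVP//B3LYP-D3(BJ)/def2-SVP in the gas phase came out 0.6 kcal/mol too high, which counts as a hit.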